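On the left of `COC[C:7](c1ccco1)=[O+:1][BH-:5](C)C>>COC[C@@H:7](c1ccco1)[O:1][B:5](C)C`, C7 carries two carbon groups: a furan ring, joined through the ring carbon next to the ring oxygen, and a methoxymethyl group, joined through its methylene carbon. C7 is drawn double-bonded to O1, and O1 bears a formal plus charge. O1 is also bonded to B5, which bears two methyl groups, H5 and a formal minus charge. The step drawn here, read from left to right, is a hydride shift from boron to carbon in the Lewis adduct of a borane and a carbonyl compound.

There is one molecule on each side of the arrow, so nothing comes in from outside and nothing leaves. Now count neighbours in the reactant. B5 has four: O1, H5 and the two methyl carbons. C7 has three: O1, the furan carbon and the methylene carbon. O1 has two: C7 and B5. H5 starts three bonds away from C7, by way of B5 and O1.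

Now the drawn changes. B5-H5 breaks. H5-C7 is the new bond. C7-O1 drops to a single bond. B5-O1 is drawn single on both sides of the arrow, and O1 links C7 and B5 on both sides as well.

What is new in the product: C7 now bears the former H5, O1, the furan ring and the methoxymethyl group, and it is drawn with a defined configuration. B5 has three neighbours, O1 and the two methyl carbons. Both formal charges are gone. The furan ring and the methoxymethyl group are drawn unchanged.

The geometries come from B3LYP-D3(BJ)/def2-SVP; the barriers, electronic energies in the gas phase, count from the reactant at its lowest located minimum. 12.5 kcal/mol at B3LYP-D3(BJ)/def2-SVP, 11.2 kcal/mol at ωB97M-V/def2-TZVP: this step's barrier moves by -1.3 kcal/mol between the two. Eight of ten of the 151 steps of its class computed alike show a move between -2.6 kcal/mol and -0.8 kcal/mol, with a median of -1.7 kcal/mol: this step lies inside that span. In eight of ten or more of these steps the class's median, added to the barrier at B3LYP-D3(BJ)/def2-SVP, gave the barrier at ωB97M-V/def2-TZVP to within 0.9 kcal/mol: on a next step of the class computed alike allow for that much. For this step too the sum came within the allowance: 10.8 kcal/mol, 0.4 kcal/mol from its barrier at ωB97M-V/def2-TZVP; taken as it is, the barrier at B3LYP-D3(BJ)/def2-SVP misses that at ωB97M-V/def2-TZVP by 1.3 kcal/mol; this step is itself among the 151 steps counted.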